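`CC(C)O[C@H:4]([O:5][CH:2]=[CH2:1])[CH:3]=[CH2:7]`

I start with the bonds. C1-C7 forms. O5-C4 breaks. I read both off `CC(C)O[C@H:4]([O:5][CH:2]=[CH2:1])[CH:3]=[CH2:7]>>CC(C)O/[CH:4]=[CH:3]/[CH2:7][CH2:1][CH:2]=[O:5]`. Around them, C2-O5 rises to a double bond and C4-C3 rises to a double bond. C1-C2 drops to a single bond, and C3-C7 drops to a single bond. The reacting atoms are C1, C2, O5, C4, C3 and C7. At the transition state they form a ring of six atoms, a chair. The isopropoxy group stays on C4 throughout. The reactant is `C=CO[C@H](C=C)OC(C)C` and the product is the aldehyde `CC(C)O/C=C/CCC=O`.

Now the questions. How high is the barrier? Which number do I mean when I say that? One saddle point, several correct answers. I fix a convention now: energies are given in electronic energy at ωB97M-V/def2-TZVP//B3LYP-D3(BJ)/def2-SVP in the gas phase, unless something else is named, and a barrier is counted from the reactant at its lowest located minimum.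

In that convention the calculation finds a 27.5 kcal/mol barrier in electronic energy above the reactant at its lowest located minimum at ωB97M-V/def2-TZVP//B3LYP-D3(BJ)/def2-SVP in the gas phase. That is my reference. I move on, one kind at a time.

The next stop on the way brings me a 26.3 kcal/mol barrier in electronic energy with zero-point energy above the reactant at its lowest located minimum at ωB97M-V/def2-TZVP//B3LYP-D3(BJ)/def2-SVP in the gas phase. I go on. The enthalpy of activation is the difference in enthalpy between the saddle point and the reactant, thermal terms included. For this step it comes out as a 26.0 kcal/mol barrier in enthalpy above the reactant at its lowest located minimum at ωB97M-V/def2-TZVP//B3LYP-D3(BJ)/def2-SVP in the gas phase. As for the shift itself, going from electronic energy to enthalpy at B3LYP-D3(BJ)/def2-SVP in the gas phase lowers the barrier, counted from the reactant at its lowest located minimum, by 1.6 kcal/mol.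

I take the next kind. The harmonic treatment yields a 27.0 kcal/mol barrier in free energy (harmonic, 1 atm) above the reactant at its lowest located minimum at ωB97M-V/def2-TZVP//B3LYP-D3(BJ)/def2-SVP in the gas phase. What does the handling of the low modes do? I note a 26.8 kcal/mol barrier in free energy (low modes after Grimme, 1 atm) above the reactant at its lowest located minimum at ωB97M-V/def2-TZVP//B3LYP-D3(BJ)/def2-SVP in the gas phase. And the standard state? There I find a 26.8 kcal/mol barrier in free energy (low modes after Grimme, 1 M) above the reactant at its lowest located minimum at ωB97M-V/def2-TZVP//B3LYP-D3(BJ)/def2-SVP in the gas phase.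

That part is done. Now I keep the geometries and change the level. What does each one say? Side by side, on the geometries optimised at B3LYP-D3(BJ)/def2-SVP, the saddle point's and those of the minima on both sides, the barrier in electronic energy above the reactant at its lowest located minimum in the gas phase comes to 21.0 kcal/mol at B3LYP-D3(BJ)/def2-SVP, 22.1 kcal/mol at B3LYP/6-31G(d), 27.0 kcal/mol at ωB97X-D/def2-TZVP and 27.5 kcal/mol at ωB97M-V/def2-TZVP. Two shifts I write out. To begin, set against B3LYP-D3(BJ)/def2-SVP, B3LYP/6-31G(d)//B3LYP-D3(BJ)/def2-SVP raises the barrier, counted from the reactant at its lowest located minimum, by 1.1 kcal/mol, both in electronic energy in the gas phase. Beyond that, set against B3LYP-D3(BJ)/def2-SVP, ωB97X-D/def2-TZVP//B3LYP-D3(BJ)/def2-SVP raises the barrier, counted from the reactant at its lowest located minimum, by 6.0 kcal/mol, both in electronic energy in the gas phase.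

The medium is what remains. For toluene, going from the gas phase to a conductor-like polarizable continuum model of toluene at B3LYP-D3(BJ)/def2-SVP, in electronic energy, moves the barrier, counted from the reactant at its lowest located minimum, by 0.6 kcal/mol, which counts as about the same. For acetonitrile in the same type of model, going from the gas phase to a conductor-like polarizable continuum model of acetonitrile at B3LYP-D3(BJ)/def2-SVP, in electronic energy, lowers the barrier, counted from the reactant at its lowest located minimum, by 1.2 kcal/mol. With the other acetonitrile model, going from the gas phase to the SMD (solvation model based on density) continuum model of acetonitrile at B3LYP-D3(BJ)/def2-SVP, in electronic energy, lowers the barrier, counted from the reactant at its lowest located minimum, by 1.4 kcal/mol.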